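Which bonds have to be made and broken, and between which named atoms? They stand in the reaction as drawn: `O=C(C(F)(F)F)[C:1]1=[CH:7][CH2:9]C[CH2:4]1>>O=C(C(F)(F)F)[C:1]1=[CH:4]C[CH:9]=[CH:7]1.[H][H]`.

As drawn, from left to right, this step is a loss of dihydrogen from a five-membered ring (a 1,4-elimination across the ring).

On the product side H9-H4 is new, and H9-C9 and C4-H4 are gone: one bond forms and two break. Three ring bonds change as well. C9-C7 rises to a double bond, C1-C4 rises to a double bond, and C7-C1 drops to a single bond.

What are the molecules on each side? The reactant is a cyclopentene. Its ring runs from C1 to C7, on to C9, through an unlabelled methylene carbon to C4, and back to C1, with the ring double bond between C1 and C7. C1 carries a trifluoroacetyl group, a ketone carbonyl bearing a trifluoromethyl group. The product side holds two molecules: a cyclopentadiene with that trifluoroacetyl group on C1, and dihydrogen, made of H9 and H4.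

What sits at the reacting atoms? C4 and C9 are both ring methylene carbons in the reactant, each with two hydrogens, and the unlabelled methylene carbon stands between them. C4 is bonded to C1, the ring carbon with the acyl group. C9 is bonded to C7, which carries one hydrogen.

One set of geometries, optimised at B3LYP-D3(BJ)/def2-SVP, serves both levels; the comparison is of electronic energies in the gas phase; each reaction energy is taken between the separate, relaxed molecules of the two sides.

The reaction energy of this step is 32.0 kcal/mol at B3LYP/def2-SVP, 33.5 kcal/mol at B3LYP-D3(BJ)/def2-SVP, a shift of +1.5 kcal/mol.

For this class (210 counted steps), the median shift is +1.7 kcal/mol and eight of ten fall between +1.4 kcal/mol and +2.1 kcal/mol; this step is among those counted and lies inside that span.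

With a further step of this class in hand, add 1.7 kcal/mol to its reaction energy at B3LYP/def2-SVP to estimate the one at B3LYP-D3(BJ)/def2-SVP, allowing 0.4 kcal/mol (how far the span above reaches from its median); what the margin covers is the shift's spread among the counted steps, not the error of either level.

This step by the rule: 32.0 kcal/mol plus 1.7 kcal/mol comes to 33.7 kcal/mol, where B3LYP-D3(BJ)/def2-SVP gives 33.5 kcal/mol, a gap of 0.2 kcal/mol, inside the margin.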